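Bonds to track in `O=[S@:2]1[O:8][CH2:3][CH:4]=[CH:9][C@H:5]1c1ccc(Br)cc1>>O=[S:2]=[O:8].Brc1ccc(/[CH:5]=[CH:9]/[CH:4]=[CH2:3])cc1`: C5-S2 and C3-O8 break, C5-C9, C4-C3 and O8-S2 each rise to a double bond, and C9-C4 drops to a single bond. As drawn, from left to right, this step is a retro-hetero-Diels-Alder loss of sulfur dioxide from a sultine to a diene.

Note for later: the reactant is a six-membered ring, and going around it the atoms run S2, O8, C3, C4, C9, C5, then back to S2. S2 is bonded to three atoms: ring oxygen O8, ring carbon C5, and an unlabelled oxygen outside the ring, drawn with a double bond. That outside oxygen keeps its bond to S2 as drawn, and it stands on neither side of the list of changes. C3 is a methylene group between O8 and C4. C4 and C9 each bear one hydrogen and share the one carbon-carbon double bond of the ring. C5 bears one hydrogen and a para-bromophenyl ring, besides its bonds to C9 and S2. The bromine stays on its aryl ring throughout. S2 and C5 are both stereocentres as drawn.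

Two links tie the sulfur unit to the carbon chain, C5-S2 at one end and C3-O8 at the other. Cut both and the ring opens into two fragments. One is sulfur dioxide, with S2 now doubly bonded to both its oxygens. The other is an open four-carbon diene with new double bonds at C5-C9, drawn trans, and C4-C3, ending in a terminal methylene at C3 and the aryl ring at C5. Both stereocentres are gone.

Geometries from B3LYP-D3(BJ)/def2-SVP; on them electronic energies in the gas phase, barriers from the reactant at its lowest located minimum. +5.6 kcal/mol: by so much this step's barrier moves from B3LYP-D3(BJ)/def2-SVP, 18.4 kcal/mol, to ωB97M-V/def2-TZVP, 24.0 kcal/mol. Among the 82 steps of its class computed alike the median move is +5.3 kcal/mol; between +3.5 kcal/mol and +8.0 kcal/mol lie eight of ten: this step lies inside that span. The barrier at B3LYP-D3(BJ)/def2-SVP with the class's median added came within 2.7 kcal/mol of the barrier at ωB97M-V/def2-TZVP in eight of ten or more of these steps: allow for as much on a next step of the class. For this step too the sum came within the allowance: 23.7 kcal/mol, 0.3 kcal/mol from its barrier at ωB97M-V/def2-TZVP; with nothing added the two barriers lie 5.6 kcal/mol apart; this step is itself among the 82 steps counted.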